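Look at the board, everyone, and find the bonds that have to be made: `O=[C:5]=[C:6](Cl)Cl.C1COC([C:2]#[CH:8])O1>>O=[C:5]1[C:6](Cl)(Cl)[CH:8]=[C:2]1C1OCCO1`. C6-C8 forms. C5-C2 forms. C6-C5, drawn double on the left, drops to a single bond. C2-C8 is drawn triple on the left and double on the right. The product as drawn holds a four-membered carbon ring, and beside it sits the five-membered ring with its two oxygens, carried over unchanged from the alkyne.

As drawn, from left to right, this step is a [2+2] cycloaddition of a ketene with an alkyne to a cyclobutenone.

How high is the barrier on the way there? And when somebody quotes you that barrier, which number do they mean? You are dealing with one saddle point and several numbers, all of them correct. Before we write any of them down, fix the convention: the level is ωB97M-V/def2-TZVP//B3LYP-D3(BJ)/def2-SVP in the gas phase, the energies are given in electronic energy and a barrier is counted from the complex of the two partners, unless something else is named.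

What does the climb come to, then? The calculation gives a barrier of 23.0 kcal/mol at ωB97M-V/def2-TZVP//B3LYP-D3(BJ)/def2-SVP in the gas phase, in electronic energy, above the complex of the two partners.

Now keep your eye on that saddle point and walk through the kinds of energy, one at a time. Put in the zero-point energy and you have a barrier of 22.4 kcal/mol at ωB97M-V/def2-TZVP//B3LYP-D3(BJ)/def2-SVP in the gas phase, in electronic energy with zero-point energy, above the complex of the two partners. Next on the ladder, you reach a barrier of 21.5 kcal/mol at ωB97M-V/def2-TZVP//B3LYP-D3(BJ)/def2-SVP in the gas phase, in enthalpy, above the complex of the two partners. The step after that brings you to a barrier of 24.2 kcal/mol at ωB97M-V/def2-TZVP//B3LYP-D3(BJ)/def2-SVP in the gas phase, in free energy (harmonic, 1 atm), above the complex of the two partners. What about the low modes? Treat them after Grimme and you read a barrier of 23.5 kcal/mol at ωB97M-V/def2-TZVP//B3LYP-D3(BJ)/def2-SVP in the gas phase, in free energy (low modes after Grimme, 1 atm), above the complex of the two partners.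

The standard state of a free energy for dissolved species is the fixed concentration to which every species is referred. Switch the standard state and the harmonic treatment gives a barrier of 24.2 kcal/mol at ωB97M-V/def2-TZVP//B3LYP-D3(BJ)/def2-SVP in the gas phase, in free energy (harmonic, 1 M), above the complex of the two partners. The Grimme treatment now gives a barrier of 23.5 kcal/mol at ωB97M-V/def2-TZVP//B3LYP-D3(BJ)/def2-SVP in the gas phase, in free energy (low modes after Grimme, 1 M), above the complex of the two partners.

Now hold the geometries still and change the level. The barrier in electronic energy above the complex of the two partners in the gas phase, always with the saddle point and the minima on both sides as optimised at B3LYP-D3(BJ)/def2-SVP, comes to 18.5 kcal/mol at B3LYP-D3(BJ)/def2-SVP, 22.1 kcal/mol at M06-2X/6-311+G(d,p), 20.4 kcal/mol at M06-2X/6-31G(d), 15.3 kcal/mol at PBE0-D3(BJ)/def2-SVP and 23.0 kcal/mol at ωB97M-V/def2-TZVP.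

How does each compare with the level of the geometry itself? Take them one by one. First, going from B3LYP-D3(BJ)/def2-SVP to M06-2X/6-311+G(d,p)//B3LYP-D3(BJ)/def2-SVP, in electronic energy in the gas phase, raises the barrier, counted from the complex of the two partners, by 3.6 kcal/mol. Second, going from B3LYP-D3(BJ)/def2-SVP to M06-2X/6-31G(d)//B3LYP-D3(BJ)/def2-SVP, in electronic energy in the gas phase, raises the barrier, counted from the complex of the two partners, by 1.9 kcal/mol. Third, going from B3LYP-D3(BJ)/def2-SVP to PBE0-D3(BJ)/def2-SVP//B3LYP-D3(BJ)/def2-SVP, in electronic energy in the gas phase, lowers the barrier, counted from the complex of the two partners, by 3.2 kcal/mol.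

What happens when you surround the system with a continuum? Take the polar medium to begin with: going from the gas phase to a conductor-like polarizable continuum model of acetonitrile at B3LYP-D3(BJ)/def2-SVP, in electronic energy, lowers the barrier, counted from the complex of the two partners, by 3.7 kcal/mol, and going from the gas phase to the SMD (solvation model based on density) continuum model of acetonitrile at B3LYP-D3(BJ)/def2-SVP, in electronic energy, lowers the barrier, counted from the complex of the two partners, by 4.3 kcal/mol. Then take the other one: going from the gas phase to a conductor-like polarizable continuum model of toluene at B3LYP-D3(BJ)/def2-SVP, in electronic energy, lowers the barrier, counted from the complex of the two partners, by 1.9 kcal/mol, and going from the gas phase to the SMD (solvation model based on density) continuum model of toluene at B3LYP-D3(BJ)/def2-SVP, in electronic energy, lowers the barrier, counted from the complex of the two partners, by 2.2 kcal/mol.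

And where does the step lead? The path ends with a -50.4 kcal/mol reaction energy at B3LYP-D3(BJ)/def2-SVP in the gas phase, in electronic energy, between the minima at the two ends of the path. The calculation also gives a -51.5 kcal/mol reaction energy at ωB97M-V/def2-TZVP//B3LYP-D3(BJ)/def2-SVP in the gas phase, in electronic energy, between the minima at the two ends of the path.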